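Bonds made, bonds broken: which labelled atoms do they join in `CC12C[C:4](=O)[C:2](C)(O1)[CH:6]=[CH:8]2>>CC12C[C:4](=O)[CH:8]1[CH:6]=[C:2](C)O2`? The bonds that change in this step: a carbon-carbon bond forms, a carbon-carbon bond breaks, a carbon-carbon single bond becomes a double bond and a carbon-carbon double bond becomes a single bond; the members of its class, steps that start from one molecule, drawn from two public data sets and recomputed here, share this pattern. The class takes in which changing bonds share an atom and leaves out all else in a structure; in size the members go up to 10 non-hydrogen atoms. C4-C8 is the bond to be made and C2-C4 the bond to be broken; C2-C6 rises to a double bond and C6-C8 drops to a single bond. What is the starting molecule? It is a bridged bicyclic ketone. Its carbon ring runs through C2, C4, a methylene group, an unlabelled carbon, C8 and C6, and one oxygen atom spans that carbon ring, joining C2 to the unlabelled carbon, which also carries a methyl group. What does each reacting atom bear? C2 holds a methyl group, the bridging oxygen, C4 and C6. C4 is the ketone carbon, with its doubly bonded oxygen, and its other neighbours are C2 and the methylene group. C6 and C8 each carry one hydrogen and are the two ends of the alkene; C8 has the unlabelled carbon as its further neighbour. And the product? What is new in it is a four-membered ring, a cyclobutanone made of C4, C8, the unlabelled carbon and the methylene group. Fused to it, at the bond between C8 and the unlabelled carbon, stands a five-membered ring holding the oxygen, a dihydrofuran. C8 now bears C4, C6, the unlabelled carbon and its hydrogen, and C2 is a vinylic carbon carrying its methyl group and the oxygen. The two barriers told here count from the minimum at the reactant end of the path; in this class one molecule passes through the saddle point; all at B3LYP-D3(BJ)/def2-SVP in the gas phase, the geometries and harmonic frequencies too. The energy that vibrations keep at absolute zero, the zero-point energy, differs between starting point and saddle point: that difference is added to the electronic barrier. In electronic energy the barrier is 52.7 kcal/mol, with zero-point energy 50.4 kcal/mol: this step's correction comes to -2.3 kcal/mol. 812 steps counted for the class: a median correction of -2.6 kcal/mol, four in five between -3.5 kcal/mol and -1.4 kcal/mol; this step's correction lies inside that range. For a further step of the class: its electronic barrier less 2.6 kcal/mol, margin 1.2 kcal/mol: enough in at least four of five counted steps. Here: 52.7 kcal/mol less 2.6 kcal/mol leaves 50.1 kcal/mol, against 50.4 kcal/mol computed: 0.3 kcal/mol apart, inside the margin.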